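Let us start with what stands on the board, `N#CC[C:4]([S:1][CH2:3][CH:6]=[CH2:8])=[CH2:2]`. S1 joins two carbon fragments. On one side it is bonded to C4, which carries the methylene end C2 by a double bond and also a methylene group that bears the cyano group. On the other side S1 is bonded to C3, the saturated end of an allyl group that runs on through C6 to the terminal C8. The product we draw is `N#CC[C:4](=[S:1])[CH2:2][CH2:8][CH:6]=[CH2:3]`.

Reading one drawing against the other, C2-C8 forms and S1-C3 breaks. C4-S1 rises to a double bond and C3-C6 rises to a double bond. C2-C4 drops to a single bond and C6-C8 drops to a single bond. The cyano group and its methylene group stay as they are, next to C4. At the saddle point the reacting atoms form a ring of six atoms, in a chair shape.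

Now we need energies, and a convention for them: the level is B3LYP-D3(BJ)/def2-SVP in the gas phase and the energies are given in electronic energy, unless something else is named; a barrier is counted from the reactant at its lowest located minimum. The saddle point and the minima on both sides were optimised there, and each other level is a single point on those structures. What does the choice of level do to the barrier of this step, and by how much?

We begin with the dispersion term: at B3LYP-D3(BJ)/def2-SVP, in electronic energy, the D3(BJ) dispersion term lowers the barrier, counted from the reactant at its lowest located minimum, by 2.4 kcal/mol. Next we keep that description and change the basis set: in electronic energy in the gas phase, the change from B3LYP-D3(BJ)/def2-SVP to B3LYP-D3(BJ)/def2-TZVP//B3LYP-D3(BJ)/def2-SVP raises the barrier, counted from the reactant at its lowest located minimum, by 1.3 kcal/mol. Then we turn to the other pair of levels, and in electronic energy in the gas phase, the change from B3LYP-D3(BJ)/def2-SVP to M06-2X/6-31G(d)//B3LYP-D3(BJ)/def2-SVP raises the barrier, counted from the reactant at its lowest located minimum, by 2.8 kcal/mol. For the last of them, in electronic energy in the gas phase, the change from B3LYP-D3(BJ)/def2-SVP to M06-2X/def2-TZVP//B3LYP-D3(BJ)/def2-SVP raises the barrier, counted from the reactant at its lowest located minimum, by 5.0 kcal/mol.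

How high, then, is the barrier itself in each case? For this sulfur-to-carbon allyl shift, the barrier in electronic energy above the reactant at its lowest located minimum in the gas phase, always with the saddle point and the minima on both sides as optimised at B3LYP-D3(BJ)/def2-SVP, comes to 18.1 kcal/mol at B3LYP-D3(BJ)/def2-SVP, 20.4 kcal/mol at B3LYP/def2-SVP, 19.4 kcal/mol at B3LYP-D3(BJ)/def2-TZVP, 20.8 kcal/mol at M06-2X/6-31G(d) and 23.1 kcal/mol at M06-2X/def2-TZVP.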